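The forecaster had before it only the two drawn structures, the bonds that change, and the level and medium of the calculation to come; it had no energy, no length and no bond order. The reactant is `C[C-:7](C)/[NH+:8]=[N:1]/[CH2:3][CH3:5]` and the product `C[C:7](C)([NH:8][N:1]=[CH2:3])[CH3:5]`. As drawn, C7 carries a formal negative charge and two methyl groups, and its neighbour N8 carries a formal positive charge and a hydrogen. N1 is joined to the methylene carbon C3, which holds the methyl carbon C5. In the product the formal charges are gone, C5 sits on C7, the N8-N1 double bond has become a single bond, and C3 is a terminal methylene carbon with a double bond to N1. Between the two drawings C7-C5 forms and C5-C3 breaks, and the hydrogen stays on N8.

From the charge-separated reactant and the neutral product the forecaster reasoned that the step should release much energy. It reasoned that such a driving force should place the transition state close to the reactant, so that it expected an early transition state. The breaking bond was expected to be stretched only somewhat past a normal single bond, while the forming bond should still be the longer of the two. On the barrier the forecaster argued that a methyl group should be a poor migrating group, having neither a lone pair nor a pi system to support the bridged carbon. Against this cost the forecaster thought that a strongly nucleophilic carbanion and a destabilised starting point should help. Weighing the two sides, it expected a barrier of middling height.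

The geometry of the optimised saddle point comes before any energy. The methyl carbon begins with C5-C3 at 1.54 Å at the reactant end of the path, and the calculation places C5-C3 at 2.28 Å at the transition state. For this breaking bond, the forecast of 2.05 Å for C5-C3 was 0.23 Å too short. On the other side of the migrating carbon, the saddle point has C7-C5 at 2.52 Å, against C7-C5 at 1.54 Å at the product end of the path. The blind forecast of 2.25 Å for C7-C5 at the transition state was 0.27 Å too short.

How high the saddle point lies needs a convention: barriers are counted from the minimum at the reactant end of the path; unless something else is named they are given in electronic energy, in the gas phase, at ωB97M-V/def2-TZVP//B3LYP-D3(BJ)/def2-SVP. The reaction itself comes out with a reaction energy of -22.1 kcal/mol in electronic energy between the minima at the two ends of the path at ωB97M-V/def2-TZVP//B3LYP-D3(BJ)/def2-SVP in the gas phase. The choice of functional can be followed on fixed geometries: with the saddle point and the minima on both sides kept as optimised at B3LYP-D3(BJ)/def2-SVP, the barrier in electronic energy above the minimum at the reactant end of the path in the gas phase comes to 65.9 kcal/mol at B3LYP-D3(BJ)/def2-SVP, 66.1 kcal/mol at M06-2X/def2-TZVP and 65.0 kcal/mol at ωB97M-V/def2-TZVP. Regarding the height of the climb, the blind forecast of 22.0 kcal/mol for the barrier in electronic energy above the minimum at the reactant end of the path at ωB97M-V/def2-TZVP//B3LYP-D3(BJ)/def2-SVP in the gas phase was 43.0 kcal/mol too low.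

The remaining question is where along the exchange of bonds the saddle point stands. For the terms used, by bond order is meant the Wiberg bond order in the IAO basis, by charge the IAO charge, at B3LYP-D3(BJ)/def2-SVP. The computed structure shows a bond order of 0.42 for C5-C3 at the transition state and a bond order of 0.33 for C7-C5. Expressed as progress, C5-C3 has made 59% of its change in bond order, and C7-C5 has made 32% of its change in bond order. Over both, the two forming and breaking bonds have made 46% of their change in bond order on average. As to the position of the saddle point, the blind forecast that the transition state would be early does not hold: the transition state is central.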